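Exam question: which numbers can be quoted as the barrier of the step below, and which choices separate them?

The structures come first: `O=C1CC[N+:7](=[CH2:5])[N-:8]1.c1coc(C[C:4]#[CH:1])n1>>O=C1CC[N:7]2[CH2:5][C:4](Cc3ncco3)=[CH:1][N:8]12`. The left partner is a five-membered ring that holds a carbonyl group. In it, C5 is a methylene end doubly bonded to N7, which carries the positive charge. N7 is bonded to N8, which carries the negative charge and stands next to the carbonyl carbon. In the other partner, C1 is the terminal carbon of the alkyne and still bears its hydrogen, while C4 carries a methylene group. That methylene group leads on to a five-membered ring holding one oxygen and one nitrogen.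

Two bonds form, C5-C4 and N8-C1. C5-N7 drops to a single bond, and the triple bond C4-C1 drops to a double bond. The step drawn here, read from left to right, is a 1,3-dipolar cycloaddition of an azomethine imine to an alkyne.

How high is the saddle point of this step? Which kind of energy is meant, and from which starting point is it counted?

What follows is electronic energy at ωB97M-V/def2-TZVP on geometries from B3LYP-D3(BJ)/def2-SVP in the gas phase, with each barrier counted from the separated molecules, wherever nothing else is named. For the bare electronic energy, the calculation gives a barrier of 7.9 kcal/mol at ωB97M-V/def2-TZVP//B3LYP-D3(BJ)/def2-SVP in the gas phase, in electronic energy, above the separated molecules. The zero-point term brings a barrier of 9.2 kcal/mol at ωB97M-V/def2-TZVP//B3LYP-D3(BJ)/def2-SVP in the gas phase, in electronic energy with zero-point energy, above the separated molecules. Enthalpy comes to a barrier of 8.6 kcal/mol at ωB97M-V/def2-TZVP//B3LYP-D3(BJ)/def2-SVP in the gas phase, in enthalpy, above the separated molecules. Harmonic free energy gives a barrier of 22.8 kcal/mol at ωB97M-V/def2-TZVP//B3LYP-D3(BJ)/def2-SVP in the gas phase, in free energy (harmonic, 1 atm), above the separated molecules.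

The treatment of low modes after Grimme gives each vibration an entropy between that of a harmonic oscillator and that of a free rotor, nearer the rotor the softer the vibration, while zero-point energy and enthalpy stay harmonic. With this treatment, the step has a barrier of 23.1 kcal/mol at ωB97M-V/def2-TZVP//B3LYP-D3(BJ)/def2-SVP in the gas phase, in free energy (low modes after Grimme, 1 atm), above the separated molecules.

The standard state is the next choice. The harmonic treatment then gives a barrier of 20.9 kcal/mol at ωB97M-V/def2-TZVP//B3LYP-D3(BJ)/def2-SVP in the gas phase, in free energy (harmonic, 1 M), above the separated molecules. The treatment after Grimme gives a barrier of 21.2 kcal/mol at ωB97M-V/def2-TZVP//B3LYP-D3(BJ)/def2-SVP in the gas phase, in free energy (low modes after Grimme, 1 M), above the separated molecules.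

From where is the barrier counted? The two partners offer two zeros, the separated molecules and the complex that they form. How far apart do these zeros lie?

Counted from the complex of the two partners the barrier in electronic energy at B3LYP-D3(BJ)/def2-SVP in the gas phase is 11.1 kcal/mol higher than counted from the separated molecules. The depth of the complex is no sharp number here: in a double-zeta basis close partners borrow each other's basis functions, and that lowers both the complex and the transition state by a few kcal/mol against the separated molecules.

The climb comes out as a barrier of 16.4 kcal/mol at ωB97M-V/def2-TZVP//B3LYP-D3(BJ)/def2-SVP in the gas phase, in electronic energy, above the complex of the two partners. With low modes after Grimme, the step has a barrier of 18.6 kcal/mol at ωB97M-V/def2-TZVP//B3LYP-D3(BJ)/def2-SVP in the gas phase, in free energy (low modes after Grimme, 1 atm), above the complex of the two partners.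

Where does the step lead? It has a -51.8 kcal/mol reaction energy at ωB97M-V/def2-TZVP//B3LYP-D3(BJ)/def2-SVP in the gas phase, in electronic energy, between the minima at the two ends of the path. The path also has a -51.8 kcal/mol reaction energy at B3LYP-D3(BJ)/def2-SVP in the gas phase, in electronic energy, between the minima at the two ends of the path.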